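Note to self, groups at the reacting atoms, read straight off the drawing: `CC(C)[C:8](=[O:2])[N:7](C)[SiH:6](C)C>>CC(C)/[C:8]([O:2][SiH:6](C)C)=[N:7]\C`. As drawn, from left to right, this step is a 1,3-shift of a silyl group from nitrogen to oxygen.

On the left stands an amide with silicon on its nitrogen. C8 is the carbonyl carbon: it carries an isopropyl group, a double bond to O2 and a single bond to N7. N7 has three partners: C8, a methyl group and Si6. Si6 is the silicon of a dimethylsilyl group, with two methyl groups, one hydrogen and N7 as its four partners. O2 is bonded to C8 alone. On the right stands a silyl imidate, an isomer of the amide. Here O2 has two partners, C8 and Si6, and N7 has two, C8 and its methyl group. Each side is a single neutral molecule, and the drawing has no formal charge on any atom. Si6-O2 forms, a new bond between the silicon and the oxygen. Si6-N7 breaks. N7-C8 rises to a double bond. C8-O2 drops to a single bond.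

By reaction energy is meant the difference between the reactant and the product, each at its lowest located minimum; one set of geometries, optimised at B3LYP-D3(BJ)/def2-SVP, serves both levels; the energies are electronic, in the gas phase. This step's reaction energy reads 2.2 kcal/mol at B3LYP/def2-SVP and 3.7 kcal/mol at B3LYP-D3(BJ)/def2-SVP, a shift of +1.5 kcal/mol. Within the class, over 198 counted steps, shifts run from +1.0 kcal/mol to +3.6 kcal/mol in eight cases of ten, with a median of +1.9 kcal/mol; this step, one of those counted, lies inside that span. For a further step of this class, the reaction energy at B3LYP-D3(BJ)/def2-SVP is estimated as the one at B3LYP/def2-SVP plus 1.9 kcal/mol, give or take 1.7 kcal/mol, that span's farthest reach from its median; the margin is on the shift between the two levels alone, not on how accurate either level is. Applied to this step, the rule turns 2.2 kcal/mol into 4.1 kcal/mol (plus 1.9 kcal/mol); at B3LYP-D3(BJ)/def2-SVP the calculation gives 3.7 kcal/mol; the two values lie 0.4 kcal/mol apart, inside the margin.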